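`C[N+:1]([B-:5](F)(F)[CH2:6][C:4](c1cccnc1)=[CH2:3])=[CH2:9]`

Let's look at what this step has to do. One bond has to be made, C3-C9, and one has to be broken, C6-B5, and you can find both in the reaction as drawn: `C[N+:1]([B-:5](F)(F)[CH2:6][C:4](c1cccnc1)=[CH2:3])=[CH2:9]>>C[N:1]([B:5](F)F)[CH2:9][CH2:3][C:4](c1cccnc1)=[CH2:6]`.

As drawn, from left to right, this step is a transfer of the allyl group from boron to the imine carbon within the adduct of an allylborane with an imine, over a ring of six, giving an aminoborane.

Read the left side with me. What is bonded to boron? B5 carries two fluorines, the nitrogen N1 and the methylene carbon C6. And where are the charges? The drawing puts a plus on N1 and a minus on B5. N1 also carries a methyl group and a double bond to the methylene end C9. From C6 you walk to C4, which bears the pyridine ring, and C4 is doubly bonded to the terminal carbon C3.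

Now the right side. C9 and C3 are joined, boron keeps N1 and the two fluorines, and both formal charges are gone. What has happened to the double bonds? C4-C6 rises to a double bond, C3-C4 drops to a single bond, and N1-C9 drops to a single bond. So the allyl unit leaves boron at C6 and ends up bound through C3.

At the saddle point the reacting atoms form a ring of six: N1, C9, C3, C4, C6 and B5. Its shape is a boat, so these atoms lie roughly as in the boat form of cyclohexane, not as in its chair form.

Where do the geometries come from? The saddle point and the minima on both sides were optimised at B3LYP-D3(BJ)/def2-SVP in the gas phase, and every other level you will meet is a single point on those geometries. So what is open? How high is the saddle point above the reactant? How far does that number differ from level to level? And where does the product lie relative to the reactant?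

Unless something else is named, an energy here is an electronic energy at B3LYP-D3(BJ)/def2-SVP in the gas phase and a barrier is counted from the reactant at its lowest located minimum.

Start with a change of functional on the same basis set: going from B3LYP-D3(BJ)/def2-SVP to PBE0-D3(BJ)/def2-SVP//B3LYP-D3(BJ)/def2-SVP, in electronic energy in the gas phase, lowers the barrier, counted from the reactant at its lowest located minimum, by 1.6 kcal/mol. Now change functional and basis set at once: going from B3LYP-D3(BJ)/def2-SVP to ωB97X-D/6-311+G(d,p)//B3LYP-D3(BJ)/def2-SVP, in electronic energy in the gas phase, raises the barrier, counted from the reactant at its lowest located minimum, by 3.9 kcal/mol.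

How high, then, is the barrier at each level? On the geometries optimised at B3LYP-D3(BJ)/def2-SVP, the saddle point's and those of the minima on both sides, the barrier in electronic energy above the reactant at its lowest located minimum in the gas phase comes to 13.1 kcal/mol at B3LYP-D3(BJ)/def2-SVP, 14.1 kcal/mol at B3LYP-D3(BJ)/def2-TZVP, 11.5 kcal/mol at PBE0-D3(BJ)/def2-SVP and 17.0 kcal/mol at ωB97X-D/6-311+G(d,p).

Now the product against the reactant. In the order of levels you have just heard, the calculation arrives at a reaction energy of -23.7 kcal/mol at B3LYP-D3(BJ)/def2-SVP in the gas phase, in electronic energy, between the reactant and the product, each at its lowest located minimum. Beside it stands a reaction energy of -22.8 kcal/mol at B3LYP-D3(BJ)/def2-TZVP//B3LYP-D3(BJ)/def2-SVP in the gas phase, in electronic energy, between the reactant and the product, each at its lowest located minimum. Next comes a reaction energy of -25.0 kcal/mol at PBE0-D3(BJ)/def2-SVP//B3LYP-D3(BJ)/def2-SVP in the gas phase, in electronic energy, between the reactant and the product, each at its lowest located minimum. The final level gives a reaction energy of -23.5 kcal/mol at ωB97X-D/6-311+G(d,p)//B3LYP-D3(BJ)/def2-SVP in the gas phase, in electronic energy, between the reactant and the product, each at its lowest located minimum.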